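In `C/[N+:3]([CH2-:2])=[CH:1]/[C:7](C)=O.N#CC[C:8]#[CH:4]>>C[N:3]1[CH2:2][C:8](CC#N)=[CH:4][C@H:1]1[C:7](C)=O` the bonds to be made are C1-C4 and C2-C8, and no pair of atoms bonded on the left stands unbonded on the right. As drawn, from left to right, this step is a 1,3-dipolar cycloaddition of an azomethine ylide to an alkyne. The azomethine ylide on the left has a nitrogen, N3, with a formal positive charge, a methyl group and a double bond to C1; its other neighbour, C2, is a methylene carbon with a formal negative charge. C1 carries one hydrogen and an acetyl group, attached through the carbonyl carbon C7. The alkyne is terminal: C4 carries one hydrogen, and C8 carries a cyanomethyl group. On the right stands one molecule with a five-membered ring of N3, C2, C8, C4 and C1. The new bond C2-C8 joins the methylene carbon to the alkyne carbon with the cyanomethyl group, and the new bond C1-C4 joins the acetyl-bearing carbon to the alkyne carbon with the hydrogen. The triple bond C4-C8 of the alkyne stands as a double bond in the ring. N3 now has single bonds alone and no formal charge, and C1, with its hydrogen, acetyl group, N3 and C4, is a stereocentre, drawn as one enantiomer. One set of geometries, optimised at B3LYP-D3(BJ)/def2-SVP, serves both levels; all energies are electronic energies in the gas phase; a reaction energy is the difference between the separate, relaxed molecules of the two sides. The reaction energy of this step is -71.4 kcal/mol at B3LYP-D3(BJ)/def2-SVP, -64.5 kcal/mol at B3LYP-D3(BJ)/def2-TZVP, a shift of +6.9 kcal/mol. Within the class, over 482 counted steps, shifts run from +5.8 kcal/mol to +8.2 kcal/mol in eight cases of ten, with a median of +7.2 kcal/mol; this step, one of those counted, lies inside that span. For a further step of this class, add 7.2 kcal/mol to its reaction energy at B3LYP-D3(BJ)/def2-SVP to estimate the one at B3LYP-D3(BJ)/def2-TZVP, give or take 1.4 kcal/mol (how far the span above reaches from its median); the margin is on the shift between the two levels alone, not on how accurate either level is. For this step the rule yields -71.4 kcal/mol plus 7.2 kcal/mol, that is -64.2 kcal/mol; the calculation at B3LYP-D3(BJ)/def2-TZVP has -64.5 kcal/mol, 0.3 kcal/mol away, inside the margin.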